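I look at the structures as drawn. The reactants are `CC(C)C(=O)[N:4]=[CH2:3]` and `[NH3:9]`. C3 is a terminal methylene carbon, double-bonded to N4. N4 sits next to a carbonyl carbon, and that carbonyl carries an isopropyl group. The other reactant is ammonia, with N9 holding H9 and two other hydrogens.

Now the product, `CC(C)C(=O)[N:4]([CH3:3])[NH2:9]`. C3 has become a methyl group on N4. N4 now carries the amino nitrogen N9. I list the changes. C3-H9 forms. N4-N9 forms. N9-H9 breaks. C3-N4 drops to a single bond. One N-H bond of ammonia adds across the carbon-nitrogen double bond, hydrogen to carbon, nitrogen to nitrogen.

I count the reacting atoms: C3, N4, N9, H9. They make a ring of four atoms at the transition state.

What do I want to know? How long are the three forming and breaking bonds at the saddle point? Has one of them changed further than the others? Where does the saddle point stand between the two sides?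

Lengths come next. The calculation gives 1.28 Å for C3-H9 and 2.13 Å for N4-N9 and 1.49 Å for N9-H9 at the transition state.

Lengths alone do not tell me shares of change, so I turn to bond orders. I fix what these words mean: the bond orders are of Wiberg's kind, in the IAO basis and the charges are IAO charges, at B3LYP-D3(BJ)/def2-SVP on the data set's geometries. For the hydrogen's new bond, C3-H9 has made 56% of its change in bond order at the transition state. For the nitrogen-nitrogen bond, N4-N9 has made 56% of its change in bond order. For the bond that ammonia gives up, N9-H9 has made 60% of its change in bond order. The calculation's verdict on the three: C3-H9, N4-N9 and N9-H9 are about equally far along at the transition state. It also gives a synchronicity of 0.98 at the transition state. What of the double bond itself? The calculation shows C3-N4 with a bond order of 1.31 at the transition state. On where the picture stands between the two sides, the saddle point is central.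

How is charge spread over the four-membered ring? The calculation puts H9 with a charge of 0.22 e at the transition state and N9 with a charge of -0.58 e. For the other two ring atoms it finds N4 with a charge of -0.15 e and C3 with a charge of -0.29 e.

Now I need energies, and a convention for them: what follows is electronic energy at B3LYP-D3/TZVP in the gas phase wherever nothing else is named, with each barrier counted from the separate reactants, each as the data set optimised it on its own. The energies are the RGD1 data set's own, at B3LYP-D3/TZVP; the set assigned the saddle point to this reaction with a trained classifier and reports no path followed from it at a DFT level; bond orders and charges are ours, at B3LYP-D3(BJ)/def2-SVP on the data set's geometries.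

How high is the climb? The calculation gives a barrier of 78.1 kcal/mol in electronic energy at B3LYP-D3/TZVP in the gas phase (above the separate reactants, each as the data set optimised it on its own).

How do the two sides compare? The calculation gives a reaction energy of -2.1 kcal/mol in electronic energy at B3LYP-D3/TZVP in the gas phase (between the molecules of the two sides, each as the data set optimised it on its own).

And the way back? For that the calculation gives a reverse barrier of 80.2 kcal/mol in electronic energy at B3LYP-D3/TZVP in the gas phase (above the product as the data set optimised it on its own).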